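Which bonds have to be made and which broken, label by label, in `C[N+:6](=[CH2:1])[N-:9]C(=O)C(F)(F)F.CC(=O)N[CH:2]=[CH2:5]>>CC(=O)N[C@@H:2]1[CH2:1][N:6](C)[N:9](C(=O)C(F)(F)F)[CH2:5]1`? The step drawn here, read from left to right, is a 1,3-dipolar cycloaddition of an azomethine imine to an alkene. The bonds to make are C1-C2 and N9-C5, and nothing breaks outright in the drawing: C1-N6 drops to a single bond, and C2-C5 drops to a single bond.

In the first molecule the reacting atoms form a chain of three: C1, N6 and N9. C1 is a methylene end, double-bonded to N6. N6 carries a methyl group and the positive formal charge. N9 carries the negative formal charge and a trifluoroacetyl group, whose carbonyl carbon is bonded directly to N9. The second molecule is an acetamide with a vinyl group on its nitrogen. The two vinyl carbons are C2 and C5: C2 holds the acetamido nitrogen and one hydrogen, and C5 is a methylene end. The product is a five-membered ring of three carbons and two neighbouring nitrogens, running C2, C1, N6, N9, C5. The acetamido group stands on C2, the ring carbon between C1 and C5, and C2 is drawn as a stereocentre. The two formal charges of the first molecule are gone in the product.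

One level serves throughout, B3LYP-D3(BJ)/def2-SVP, and the energies are electronic; nothing was optimised in a solvent model: the gas-phase geometries are kept, and the energy in such a model is computed on them as they are; every barrier is taken from the separated molecules. From a conductor-like polarizable continuum model of acetonitrile to the SMD (solvation model based on density) continuum model of acetonitrile this step's barrier goes from 11.6 kcal/mol to 11.2 kcal/mol; that makes a shift of -0.4 kcal/mol. Taking the 247 counted steps of the class together, the same change of model shifts the barrier by -0.7 kcal/mol in the median, and by -1.2 kcal/mol to -0.4 kcal/mol in eight of ten; this step, itself counted, lies at the upper edge of that span. Turning to a further step of this class, to get the barrier in the SMD model of acetonitrile, take 0.7 kcal/mol off the one in the conductor-like model of acetonitrile, the margin being 0.5 kcal/mol, the farthest that the span runs from its median; the margin takes up the spread of the shift: how near a continuum model comes to a real solvent is another matter; at 0.5 kcal/mol the margin is over half of the median's 0.7 kcal/mol: the rule says which way the barrier shifts rather than how far. Taking this step as the case, 11.6 kcal/mol less 0.7 kcal/mol is 10.9 kcal/mol; in the SMD model of acetonitrile the calculation finds 11.2 kcal/mol, a distance of 0.3 kcal/mol, inside the margin; had nothing been taken off, 0.4 kcal/mol would lie between the two.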